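Read from the drawing, `O=c1o[cH:7][cH:8][cH:3][c:4]1C(F)(F)F.Br[C:5]#[CH:9]>>O=C1O[C@@H:7]2[CH:8]=[CH:3][C@@:4]1(C(F)(F)F)[CH:9]=[C:5]2Br` places a trifluoromethyl group on C4 and a bromine atom on C5, and both of these carbons are reacting atoms. The step drawn here, read from left to right, is a Diels-Alder reaction of a 2-pyrone with an alkyne. The pyrone `O=c1o[cH:7][cH:8][cH:3][c:4]1C(F)(F)F` is a six-membered ring of five carbons and one oxygen. Its ring oxygen is bonded to C7 and its carbonyl carbon to C4, with C8 and C3 linking C7 to C4. C7, C8 and C3 each carry one hydrogen. The alkyne `[CH:9]#[C:5]Br` has C5 triple-bonded to C9, and C9 carries one hydrogen. Two bonds form: C4-C9 joins the carbon bearing the trifluoromethyl group to the hydrogen-bearing alkyne carbon, and C7-C5 joins the carbon next to the ring oxygen to the bromine-bearing alkyne carbon. Within the pyrone ring, C3-C8 rises to a double bond, C4-C3 drops to a single bond, and C8-C7 drops to a single bond. C9-C5 becomes a double bond. In `O=C1O[C@@H:7]2[CH:8]=[CH:3][C@@:4]1(C(F)(F)F)[CH:9]=[C:5]2Br`, C4 and C7 are the bridgeheads of a bicyclic skeleton, and C4 carries four carbon neighbours.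

Nothing was optimised in a solvent model: the gas-phase geometries are kept, and the energy in such a model is computed on them as they are; the level is B3LYP-D3(BJ)/def2-SVP throughout, and the kind of energy is electronic; as its zero a barrier has the separated molecules. In the gas phase this step's barrier is 17.7 kcal/mol; in a conductor-like polarizable continuum model of acetonitrile it is 19.7 kcal/mol: the change of medium shifts the barrier by +2.0 kcal/mol. Among the steps counted for the class, 389 in all, the shifts centre on a median of +1.3 kcal/mol, with eight of ten inside +0.4 kcal/mol to +2.2 kcal/mol; this step is one of the counted; it lies within that span. Where a further step of this class comes in, to get the barrier in the conductor-like model of acetonitrile, add 1.3 kcal/mol to the one in the gas phase; the margin that goes with the estimate is 0.9 kcal/mol, the span's greatest distance from the median; the margin tells how well the one medium's barrier can stand in for the other's, nothing on the continuum model's accuracy; the margin of this class is larger than half of its median shift (0.9 kcal/mol against 1.3 kcal/mol): in eight of ten counted steps the barrier shifts the same way, by +0.4 kcal/mol at one end and +2.2 kcal/mol at the other. Carried out on this step, the rule gives 17.7 kcal/mol plus 1.3 kcal/mol, that is 19.0 kcal/mol; computed in the conductor-like model of acetonitrile, the barrier is 19.7 kcal/mol, and that leaves 0.7 kcal/mol, inside the margin; without the 1.3 kcal/mol of the rule the gap is 2.0 kcal/mol.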